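`FC(F)(F)[C:4](=[CH2:7])/[CH:3]=[CH:6]/CCC/[CH:1]=[CH:5]/Cl`

What can the drawing vouch for, before anything is taken on trust? A trifluoromethyl group sits on C4, which also carries the methylene end C7 and is bonded to C3. A chlorine sits on C5, and C5 is double-bonded to C1. A chain of three methylene groups links C6 to C1. The step as drawn is `FC(F)(F)[C:4](=[CH2:7])/[CH:3]=[CH:6]/CCC/[CH:1]=[CH:5]/Cl>>FC(F)(F)[C:4]1=[CH:3][C@H:6]2CCC[C@H:1]2[C@H:5](Cl)[CH2:7]1`. As drawn, from left to right, this step is an intramolecular Diels-Alder reaction. Two bonds form, C7-C5 and C6-C1. On the way C4-C3 rises to a double bond and C4-C7, C3-C6 and C5-C1 drop to single bonds. The product holds a five-membered ring fused to a six-membered ring.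

Is that enough to say how the step runs? The forecaster reasoned that two bonds forming and none breaking should mean one stage through a single transition state. It reasoned that the short tether would hold C6 and C1 in place. It expected C7 and C5 to be free to swing apart. It thought the trifluoromethyl group would add drag at the C7 end. C6-C1 should therefore change before C7-C5. The forecaster judged that the tether would add to the cost of closing the rings. It guessed a figure for the barrier from that reasoning. The forecaster reasoned that the step would be strongly exothermic, so the transition state should lie in the middle of the path.

So much for reasoning; now the calculation. Here the level is B3LYP-D3(BJ)/def2-SVP in the gas phase, energies are told in electronic energy and a barrier is measured from the minimum at the reactant end of the path, save where something else is named. Bond orders are Wiberg bond orders in the IAO basis.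

How long are C7-C5 and C6-C1 on the climb? 3% of the way along the stretch of the path in which the bonds change, the electronic energy at B3LYP-D3(BJ)/def2-SVP in the gas phase lies 10.9 kcal/mol above the minimum at the reactant end of the path; C7-C5 measures 2.67 Å (bond order 0.06), C6-C1 measures 2.68 Å (0.05).

Where along the stretch is the saddle point? The transition state lies at 43% of the stretch of the path in which the bonds change. The blind forecast that the transition state would be central does not hold: early or late is judged here by the bond orders: on average the two forming bonds have come 35% of their way at the transition state (early under 40%, late over 60%), which makes it early; the place on the way, in per cent of the stretch, is a second measure.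

How high is that saddle point? The calculation gives a barrier of 26.0 kcal/mol in electronic energy above the minimum at the reactant end of the path at ωB97M-V/def2-TZVP//B3LYP-D3(BJ)/def2-SVP in the gas phase. The path's own figure is a barrier of 21.3 kcal/mol in electronic energy above the minimum at the reactant end of the path at B3LYP-D3(BJ)/def2-SVP in the gas phase. The blind forecast of 26.0 kcal/mol for the barrier in electronic energy above the minimum at the reactant end of the path at B3LYP-D3(BJ)/def2-SVP in the gas phase lies 4.7 kcal/mol over the calculated value.

At what place is each of the forming bonds half changed? C7-C5 is half changed at 50% of the stretch of the path in which the bonds change, and C6-C1 is half changed at 55% of that stretch. The blind forecast that C6-C1 would change before C7-C5 along the path has the numbers leaning against it: they put C7-C5 ahead, though not by enough on every measure for a firm call. On the shape of the path, the forecast that the path would run in one stage holds: along the path the bonds change in one stage.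

And what of C7-C5 and C6-C1 towards the far side of the stretch? 96% of the way along the stretch of the path in which the bonds change, the electronic energy at B3LYP-D3(BJ)/def2-SVP in the gas phase lies 19.2 kcal/mol below the minimum at the reactant end of the path; C7-C5 measures 1.60 Å (bond order 0.96), C6-C1 measures 1.80 Å (0.88).

At 96% of that stretch the path is not yet at its end: the energy there lies 21.6 kcal/mol above the minimum at the product end of the path. For the whole step the calculation yields a -40.8 kcal/mol reaction energy in electronic energy between the minima at the two ends of the path at B3LYP-D3(BJ)/def2-SVP in the gas phase.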